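The bonds to make and break can be read from `[CH3:5][OH:9].C1CC1[N:6]=[CH2:3]>>[CH2:5]=[O:9].C1CC1[NH:6][CH3:3]`: H5-C3 and H9-N6 form, while H5-C5 and O9-H9 break. As drawn, from left to right, this step is an uncatalysed transfer of two hydrogens from an alcohol to an imine. The alcohol is methanol, `[CH3:5][OH:9]`, whose carbon C5 carries three hydrogens, H5 among them, and whose oxygen O9 carries H9. The imine `[CH2:3]=[N:6]C1CC1` has a double bond between N6 and the methylene end C3, and N6 also bears a cyclopropyl group, a three-membered carbon ring attached through one of its carbons. In the products C5-O9 rises to a double bond and C3-N6 drops to a single bond. This leaves formaldehyde, `[CH2:5]=[O:9]`, and the secondary amine `[CH3:3][NH:6]C1CC1`, with the former H9 on N6 and the former H5 on C3, now a methyl carbon. Geometries from B3LYP-D3(BJ)/def2-SVP; on them electronic energies in the gas phase, barriers from the separated molecules. This step's barrier reads 20.8 kcal/mol at B3LYP-D3(BJ)/def2-SVP and 32.1 kcal/mol at ωB97M-V/def2-TZVP, a move by +11.3 kcal/mol. In its class, 92 steps computed alike, the same change comes to +10.8 kcal/mol in the median and to between +10.2 kcal/mol and +11.9 kcal/mol in eight of ten: this step lies inside that span. What carries over to a next step computed alike is the barrier at B3LYP-D3(BJ)/def2-SVP plus the class's median, with an allowance of 1.1 kcal/mol, as an estimate of the barrier at ωB97M-V/def2-TZVP: in the class itself that held for eight of ten or more of the steps. This step's own barriers, 20.8 kcal/mol at B3LYP-D3(BJ)/def2-SVP and 32.1 kcal/mol at ωB97M-V/def2-TZVP, differ by 11.3 kcal/mol; adding the median gives 31.6 kcal/mol and leaves 0.5 kcal/mol: within the allowance. The 92 steps counted include this step.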